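`CC/[CH:1]=[CH:3]/[CH:2]=[CH2:6].N#C[C:7]#[CH:5]>>CC[C@H:1]1[CH:3]=[CH:2][CH2:6][C:7](C#N)=[CH:5]1`

`Fc1ccc(/[CH:1]=[CH:3]/[CH:2]=[CH2:6])cc1.N#C[C:7]#[CH:5]>>N#C[C:7]1=[CH:5][C@H:1](c2ccc(F)cc2)[CH:3]=[CH:2][CH2:6]1`

As drawn, from left to right, either reaction is a Diels-Alder reaction with an alkyne as the dienophile.

One group separates the two drawings: the ethyl member has an ethyl group on C1, and the 4-fluorophenyl member has a 4-fluorophenyl group on C1. That second group is a benzene ring joined to C1 through one ring carbon, with a fluorine on the ring carbon opposite. The diene in each member is an open chain of four carbons, read along it as C1, C3, C2, C6. C6 is a methylene end, and C1 is the other end, with one hydrogen beside the changed group. The double bond between C1 and C3 is drawn trans. The alkyne partner is the same in both members: a triple bond between C7 and C5, a hydrogen on C5 and a cyano group on C7.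

Two new bonds form in each reaction: C6-C7 joins the methylene end to the alkyne carbon with the cyano group, and C1-C5 closes the ring. No bond breaks outright. C3-C1 drops to a single bond, and C6-C2 drops to a single bond. C2-C3 rises to a double bond. C7-C5 drops to a double bond. The changed group sits directly on C1, a reacting atom at one end of the new bond C1-C5. Each product is a six-membered ring with double bonds at C2-C3 and C7-C5, a methylene at C6, and C1 drawn as a stereocentre.

Either member's barrier starts from the separated molecules; every barrier below is an electronic energy at B3LYP-D3(BJ)/def2-SVP; the energies in both media rest on the geometries optimised in the gas phase; at 1.0 kcal/mol or less a gap counts as too close to call.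

In the gas phase one finds a barrier of 13.4 kcal/mol for the ethyl member and of 14.1 kcal/mol for the 4-fluorophenyl member; with 0.7 kcal/mol between the two, the barriers are too close to call.

For the ethyl member the barrier in a conductor-like polarizable continuum model of acetonitrile is 12.7 kcal/mol, for the 4-fluorophenyl member it is 14.0 kcal/mol; the ethyl member's is the lower by 1.3 kcal/mol.

The barriers move by -0.7 kcal/mol for the ethyl member and by -0.1 kcal/mol for the 4-fluorophenyl member between the gas phase and the conductor-like model of acetonitrile; the gap between the two, counted as the 4-fluorophenyl member's barrier less the ethyl member's, changes from +0.7 kcal/mol to +1.3 kcal/mol, by 0.6 kcal/mol.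

Taking the counted pairs of the class together, 195 pairs of 214 reactions, 0.7 kcal/mol is the median size of a barrier's move and 0.5 kcal/mol that of a gap's; eight of ten gaps move by 0.9 kcal/mol or less; of the 122 pairs with a called gap in the gas phase the order is the same in the conductor-like model of acetonitrile for 108, the other way round for none and too close to call for 14; this pair is one of those counted.

Turning to a further pair of the class, what the gap is in the gas phase serves as the estimate in the conductor-like model of acetonitrile, and eight of ten stay within 0.9 kcal/mol of that; a barrier by itself moves by 0.7 kcal/mol in the median, more than a gap (0.5 kcal/mol) but less than twice as far; what is counted is what the change of medium does to a pair's gap, not the error of the continuum model.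

For this pair the gap's move is 0.6 kcal/mol: within the 0.9 kcal/mol that covers eight cases of ten; in the gas phase the two are too close to call; in the conductor-like model of acetonitrile the ethyl member has the lower barrier.

How often such an estimate holds was counted on some computed cases of the class; for further cases it may hold less often.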